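`Fc1ccc([C:1]#[N+:7][O-:2])cc1.CCO[C:3]#[CH:8]>>CCO[c:3]1[o:2][n:7][c:1](-c2ccc(F)cc2)[cH:8]1`

`Fc1ccc([C:1]#[N+:7][O-:2])cc1.FC(F)(F)[C:3]#[CH:8]>>Fc1ccc(-[c:1]2[n:7][o:2][c:3](C(F)(F)F)[cH:8]2)cc1`

Taken from left to right as drawn, each of the two reactions is a 1,3-dipolar cycloaddition of a nitrile oxide to an alkyne.

One group separates the two reactions: the ethoxy member has an ethoxy group at the position where the trifluoromethyl member has a trifluoromethyl group. On the left-hand side of each stand two molecules. One, common to both members, is the nitrile oxide, a chain of C1, N7 and O2 with a fluorophenyl ring on C1, a triple bond C1-N7, a formal positive charge on N7 and a formal negative charge on O2. The other is a terminal alkyne, with a triple bond C8-C3 and a hydrogen on C8; the ethoxy member's alkyne holds the changed group on C3 through the group's oxygen, the trifluoromethyl member's through the group's carbon. On the right-hand side of each stands one molecule, a neutral ring of five atoms: O2, N7, C1, C8 and C3. Two bonds are new there, C1-C8 and O2-C3, and they close the ring. No bond between labelled atoms is gone entirely: C1-N7 and C8-C3, triple on the left, are drawn as double bonds of the ring on the right, and the formal charges on N7 and O2 have disappeared. The changed group stands on C3 on both sides. C3 is an end of the new bond O2-C3 and of C8-C3, so the group sits directly on an atom whose bonds change; on the right-hand side that atom is the ring carbon next to O2.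

Lower means more negative or less positive, and a lower member is named only where the two differ by more than 1.0 kcal/mol; either member's reaction energy is a difference between the separate, relaxed molecules of the two sides: right-hand side less left-hand side; the structures of reactants and products were optimised once, at B3LYP-D3(BJ)/def2-SVP, and both levels use them; gas phase and electronic energy are common to the four reaction energies.

At M06-2X/def2-TZVP, -89.2 kcal/mol is computed as the reaction energy of the ethoxy member, -82.2 kcal/mol as that of the trifluoromethyl member: a difference of 7.0 kcal/mol, and the ethoxy member lies lower.

Taken at ωB97M-V/def2-TZVP, the reaction energy is -94.6 kcal/mol in the ethoxy member's case and -86.7 kcal/mol in the trifluoromethyl member's; the two differ by 7.9 kcal/mol, with the ethoxy member the lower.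

The difference, the trifluoromethyl member's reaction energy less the ethoxy member's, is itself a reaction energy: that of a formal exchange, the trifluoromethyl member's reaction run forwards and the ethoxy member's run backwards.

Between M06-2X/def2-TZVP and ωB97M-V/def2-TZVP the shifts in reaction energy are -5.4 kcal/mol for the ethoxy member, -4.5 kcal/mol for the trifluoromethyl member; the difference between the two changes by 0.9 kcal/mol, from +7.0 kcal/mol to +7.9 kcal/mol.

Within the class (245 counted pairs from 172 reactions), one reaction energy shifts by 4.9 kcal/mol and a pair's difference by 0.2 kcal/mol (median sizes); in eight pairs out of ten the difference changes by 0.6 kcal/mol at most; a lower member can be named at M06-2X/def2-TZVP in 154 pairs: at ωB97M-V/def2-TZVP the same member is lower in 141, the other in none, and the call is too close in 13; this pair is one of the pairs counted for the class.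

Looking ahead to the next pair of this class, take the difference at ωB97M-V/def2-TZVP to be its value at M06-2X/def2-TZVP: within 0.6 kcal/mol of that value eight times out of ten; the ranking is kept in 141 of 154 ranked pairs; one reaction energy alone shifts by 4.9 kcal/mol in the median, at least double the 0.2 kcal/mol of a difference; agreement between the two settings is counted; the accuracy of either level is a separate matter.

The rule, applied to this pair, misses by 0.9 kcal/mol, outside the 0.6 kcal/mol allowed; and the ethoxy member keeps the lower reaction energy from M06-2X/def2-TZVP to ωB97M-V/def2-TZVP.

How often such an estimate holds was counted on some computed cases of the class; for further cases it may hold less often.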